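The forecaster thought first of a carboxyl group that would shift from one carbon to its neighbour while a ring opens. What can be read from the drawing is this: the reactant `N[C@@:1]1([C:6](=O)O)[CH2:8][C@H:2]1N` is a three-membered ring of C1, C2 and C8. C1 bears an amino group and the carboxyl carbon C6, C2 bears the second amino group, and C8 is the methylene corner. In the product `N/[C:1]([CH2:8][C:6](=O)O)=[CH:2]\N` the ring is open. C2-C8 breaks, C1-C6 breaks, and C8-C6 forms.

How would the charge be spread on the way? The forecaster reasoned that the ring bond would part unevenly, with positive character on C2 that the amino group there should support. It expected C8 to become the negative end, and it expected that end to draw the carboxyl carbon toward itself. The forecaster pictured ring opening and migration as two motions that would help one another.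

How far would each breaking bond be stretched? The forecaster expected the ring bond to be stretched beyond the bond to the carboxyl carbon, since ring opening should come first in its view. It expected the carboxyl carbon to stay fairly close to C1 while it would begin to bridge across. The geometry as a whole should stand about midway between the two ends.

How high would the climb be? The forecaster argued that two sigma bonds would have to be largely cut while one new bond would be only partly made. It thought that the separated charge would find no support from a surrounding medium. It expected the opening of the small ring and the amino groups to temper the cost.

Now the optimised saddle point, whose reacting atoms form a ring of four. It has a single imaginary frequency of 573i cm-1, and of the stretching of the three forming and breaking bonds in the imaginary mode, C8-C6 makes up 92%.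

What of the ring bond? The geometry starts from a C2-C8 distance of 1.50 Å at the reactant end of the path and arrives at a C2-C8 distance of 2.34 Å at the transition state. On this distance, the forecast of 2.15 Å for C2-C8 is 0.19 Å shorter than the calculated value.

What of the bond that carries the carboxyl carbon? Here the path begins with a C1-C6 distance of 1.50 Å at the reactant end of the path, and the saddle point shows a C1-C6 distance of 1.49 Å at the transition state. The forecast of 1.95 Å for C1-C6 is 0.46 Å longer than the calculated value. The new contact stands at a C8-C6 distance of 1.76 Å.

How far have the bonds come? For what comes next, the charges are IAO charges and the bond orders are of Wiberg's kind, in the IAO basis, at B3LYP-D3(BJ)/def2-SVP. By this count C2-C8 has made 76% of its change in bond order at the transition state, and C8-C6 has made 61% of its change in bond order. For the third bond, C1-C6 has made 10% of its change in bond order. Over the set, the three forming and breaking bonds have made 49% of their change in bond order on average. As to where the saddle point lies, the blind forecast that the transition state would be central holds: this is a central transition state.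

How high is the climb? The convention comes before the energies: barriers are counted from the minimum at the reactant end of the path; unless something else is named they are given in electronic energy, in the gas phase, at ωB97M-V/def2-TZVP//B3LYP-D3(BJ)/def2-SVP. The end of the path is reached with a reaction energy in electronic energy between the minima at the two ends of the path at ωB97M-V/def2-TZVP//B3LYP-D3(BJ)/def2-SVP in the gas phase that comes to -8.4 kcal/mol. The calculation finds a barrier in electronic energy above the minimum at the reactant end of the path at ωB97M-V/def2-TZVP//B3LYP-D3(BJ)/def2-SVP in the gas phase that comes to 65.5 kcal/mol. Against that figure, the blind forecast of 48.0 kcal/mol for the barrier in electronic energy above the minimum at the reactant end of the path at ωB97M-V/def2-TZVP//B3LYP-D3(BJ)/def2-SVP in the gas phase lies 17.5 kcal/mol under the calculated value.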